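`[CH:8]#[N+:4][CH2-:1].N#C[C:3]1=[CH:5]CCC1`

Which bonds have to be made and which broken, and what part do C8, C3, C1 and C5 play? You read that off the reaction as drawn: `[CH:8]#[N+:4][CH2-:1].N#C[C:3]1=[CH:5]CCC1>>N#C[C@:3]12CCC[C@H:5]1[CH2:1][N:4]=[CH:8]2`. As drawn, from left to right, this step is a 1,3-dipolar cycloaddition of a nitrile ylide to an alkene.

On the left you have two molecules. The ylide `[CH:8]#[N+:4][CH2-:1]` is a chain of three heavy atoms: C8 carries one hydrogen and a triple bond to N4, N4 carries the positive formal charge, and C1, a methylene end, carries the negative one. Its partner `N#C[C:3]1=[CH:5]CCC1` is a five-membered carbon ring with a double bond between C3 and C5; C3 bears the cyano group and C5 bears one hydrogen. What is new on the right? C8-C3 forms, and C1-C5 forms. What is gone? No pair of atoms comes apart outright: C3-C5 drops to a single bond, and the link between C8 and N4 is now a double bond. The product `N#C[C@@:3]12[CH:8]=[N:4][CH2:1][C@@H:5]1CCC2` carries no formal charge. You see two five-membered rings sharing C3 and C5: the old carbon ring and a new one made of C3, C8, N4, C1 and C5. Both C3 and C5 are drawn as stereocentres.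

Reaction energies are differences between the separate, relaxed molecules of the two sides; one set of geometries, optimised at B3LYP-D3(BJ)/def2-SVP, serves both levels; electronic energies in the gas phase are used throughout. This step's reaction energy reads -70.4 kcal/mol at M06-2X/def2-TZVP and -74.2 kcal/mol at ωB97M-V/def2-TZVP: the reaction energy shifts by -3.8 kcal/mol. In this class, with 262 steps counted, shifts run from -4.3 kcal/mol to -3.4 kcal/mol in eight cases of ten, with a median of -3.8 kcal/mol; this step, one of those counted, lies inside that span. For a further step in this class, its reaction energy at M06-2X/def2-TZVP less 3.8 kcal/mol stands for the one at ωB97M-V/def2-TZVP, usually to within 0.5 kcal/mol, that span's farthest reach from its median; such a margin covers the move from one level to the other and says nothing of the error left at the second. On this step -70.4 kcal/mol less 3.8 kcal/mol gives -74.2 kcal/mol, which is the value computed at ωB97M-V/def2-TZVP to the tenth.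

How often such an estimate holds was counted on some computed cases of the class; for further cases it may hold less often.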